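I look over the forecaster's shoulder. The forecaster thought at once of a hydroxyl group that would slide from one carbon to another while a three-membered ring opens. I keep that thought aside and read the structures for myself.

The reactant is `C[C:6](C)([OH:9])[C:1]1(N)C[CH2:2]1`. C1 is a ring carbon of a cyclopropane. It carries the amino group and it is bonded to C6. C6 carries two methyl groups and the hydroxyl oxygen O9. C2 is a ring methylene bonded to C1. The product is `C[C:6](C)=[C:1](N)C[CH2:2][OH:9]`. I compare the two drawings. C2-C1 breaks. C6-O9 breaks. C2-O9 forms. C1-C6 rises to a double bond. I count the reacting atoms: O9, C6, C1 and C2. That makes a ring of four atoms at the saddle point.

Now the forecaster's reasoning. The forecaster argued that such a shift of a saturated group over three atoms would be electronically unfavourable as a purely pericyclic event. It reasoned that the transition state would therefore lean on polar character. The forecaster pictured the carbon-oxygen bond at C6 stretching toward a cation that the methyl groups and the small ring would stabilise. It thought that the ring bond would lengthen to spread positive charge onto C2, and that the oxygen would stay near and swing over. The forecaster judged that the amino nitrogen could feed its lone pair into the developing double bond. Even so, the forecaster expected a very high barrier, since no solvent would support the charge separation and the leaving group would be poor. It reasoned that breaking and forming would be strongly coupled, so it expected a transition state of central character. The ring bond should be stretched but not severed, and the new carbon-oxygen contact should still be long.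

I commit to that as the expectation and turn to the geometry. The saddle point shows C2-C1 at 2.13 Å and C6-O9 at 2.15 Å and C2-O9 at 2.32 Å at the transition state. On the two contacts of the oxygen: C2-O9 at the transition state, 2.32 Å, is longer than C6-O9, 2.15 Å.

Next I ask how far each bond has changed. A word on the quantities: the charges are IAO charges and the bond orders are of Wiberg's kind, in the IAO basis, at B3LYP-D3(BJ)/def2-SVP on the data set's geometries. The breaking ring bond has a bond order of 0.33 for C2-C1 at the transition state, and the forming bond has a bond order of 0.39 for C2-O9. The bond between the two carbons that become the alkene has a bond order of 1.44 for C1-C6. In shares of the change: C2-C1 stands at 66% of its change in bond order, and C6-O9 stands at 69% of its change in bond order. For the new bond, C2-O9 stands at 39% of its change in bond order. Over all of them, on average the three forming and breaking bonds stand at 58% of their change in bond order. I check the polar idea against the charges. The calculation gives O9 with a charge of -0.77 e and C6 with a charge of 0.13 e.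

Now the energies. A convention comes with them: what follows is electronic energy at B3LYP-D3/TZVP in the gas phase wherever nothing else is named, with each barrier counted from the reactant as the data set optimised it on its own. The RGD1 data set gives the energies, at B3LYP-D3/TZVP; ours, on the set's geometries, are the bond orders and charges, at B3LYP-D3(BJ)/def2-SVP; the set assigned the saddle point to this reaction with a trained classifier, and it reports no path followed from it at a DFT level. The data set lists this step in the opposite direction: the side told here as the reactant is the one that it lists as the product, and the barrier told here is counted from the data set's own energies of the saddle point and of that side. The calculation gives a barrier of 75.4 kcal/mol in electronic energy at B3LYP-D3/TZVP in the gas phase (above the reactant as the data set optimised it on its own). Between the two sides it gives a -9.2 kcal/mol reaction energy in electronic energy at B3LYP-D3/TZVP in the gas phase (between the molecules of the two sides, each as the data set optimised it on its own). For the way back it gives a reverse barrier in electronic energy at B3LYP-D3/TZVP in the gas phase (above the product as the data set optimised it on its own) that comes to 84.6 kcal/mol.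

I go through the items one at a time. On the barrier: the blind forecast of 56.0 kcal/mol for the barrier in electronic energy at B3LYP-D3/TZVP in the gas phase (above the reactant as the data set optimised it on its own) lies 19.4 kcal/mol under the calculated value. On the ring bond: the blind forecast of 2.05 Å for C2-C1 at the transition state is 0.08 Å shorter than the calculated value and counts as a hit. On the new carbon-oxygen contact: the forecast of 2.10 Å for C2-O9 is 0.22 Å shorter than the calculated value. On the character of the saddle point: the blind forecast that the transition state would be central holds: the transition state is central.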